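`COC(=O)O[C:5]1=[CH:2][C@H:1](C)[N:7]=[N:9][CH2:8]1`

Start with what hangs on the ring. C5 carries the methyl carbonate group, attached through a single-bonded oxygen, and C5 is joined by the ring's carbon-carbon double bond to C2, which bears a single hydrogen. C1, next to C2, carries a methyl group and a hydrogen, and it is the stereocentre of the molecule. C8, on the other side of C5, is a plain methylene with two hydrogens. N7 sits on C1, N9 sits on C8, and the two nitrogens share a double bond.

The reactant `COC(=O)OC1=C[C@H](C)N=NC1` is a ring of six atoms: four carbons and two nitrogens. Labelled, it is `COC(=O)O[C:5]1=[CH:2][C@H:1](C)[N:7]=[N:9][CH2:8]1`, and the whole change, labelled, is `COC(=O)O[C:5]1=[CH:2][C@H:1](C)[N:7]=[N:9][CH2:8]1>>COC(=O)O[C:5](/[CH:2]=[CH:1]/C)=[CH2:8].[N:7]#[N:9]`.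

Now what happens at those atoms. In the same step, C1-N7 breaks and C8-N9 breaks, so the ring opens at two places and the nitrogen pair leaves as a unit. N9-N7 rises to a triple bond, which gives dinitrogen, `N#N`. In the carbon part, C1-C2 rises to a double bond, C5-C8 rises to a double bond, and C2-C5 drops to a single bond. No hydrogen moves anywhere in the drawing.

The organic product is `[CH2:8]=[C:5](/[CH:2]=[CH:1]/C)OC(=O)OC`, an open chain running C8, C5, C2, C1, with a double bond at each end and a single bond in the middle. Where everything lands: the methyl carbonate group stays on C5, which is now an inner carbon of the chain, right beside the terminal methylene C8. The methyl group stays on C1, at the far end of the chain. C1 stops being a stereocentre and becomes a doubly bonded carbon with that methyl group and one hydrogen, and the C1-C2 double bond is drawn (E).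

36 reactions that we have computed ourselves make up a card of this reaction's class: each, as drawn, a retro-Diels-Alder loss of dinitrogen from a 3,6-dihydropyridazine to a diene, each with a path that joins its two ends; all of them are computed here along the path that forms the new stereogenic double bond in the (E) form, start from a 3,6-dihydropyridazine with groups beside nitrogen and on the double bond, and vary in the group on a double-bond carbon of 3,6-dihydropyridazine, with a fixed methyl group on the saturated ring carbon on the far side of the double bond. The level is ωB97M-V/def2-TZVP//B3LYP-D3(BJ)/def2-SVP in the gas phase, the energies are electronic, and a barrier counts from the minimum at the reactant end of the path. On the card the middle eight tenths of the barriers run from 11.6 kcal/mol to 12.9 kcal/mol, around a median of 12.3 kcal/mol. The card's test on itself: each member is left out in turn and given the median of the others; the mean absolute error is 0.5 kcal/mol, and 97% of the estimates lie within two kcal/mol. For this reaction the estimate, the median of the other members, is 12.3 kcal/mol. Its calculated barrier is 12.3 kcal/mol. That lies inside the span of the card's middle eight tenths. The estimate came out exactly right, to the tenth; the card's mean error is 0.5 kcal/mol. At the saddle point, for C1-N7 the card's middle eight tenths run from 1.84 Å to 1.90 Å, the card's estimate is 1.88 Å, the calculated length 1.85 Å; for C8-N9 the card's middle eight tenths run from 1.74 Å to 1.81 Å, the card's estimate is 1.77 Å, the calculated length 1.81 Å. The saddle point is early, judged by how far the bond changes have come.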